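Step to keep on hand, drawn with labels: `COC(=O)[c:3]1c(=O)o[cH:1][cH:6][cH:9]1.c1coc([CH:2]=[CH2:7])c1>>COC(=O)[C@:3]12C(=O)O[C@H:1]([CH:6]=[CH:9]1)[CH2:7][C@@H:2]2c1ccco1`. The step drawn here, read from left to right, is a Diels-Alder reaction of a 2-pyrone with an alkene.

Reading the left side: C3 carries the methyl ester group and stands next to the ring carbonyl of the lactone, while C1 has one hydrogen and stands next to the ring oxygen. C9 and C6 lie between those two ends, each with one hydrogen. The pyrone is a six-membered ring with one oxygen in it. The other molecule is a furan ring with a vinyl group on the carbon beside its oxygen. C2 is the inner vinyl carbon, attached to the furan ring, and C7 is the terminal methylene end.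

The right side is one molecule, a bicyclic lactone. Two bonds are new: C3-C2 forms and C1-C7 forms. No pair of bonded atoms comes apart. C3-C9 drops to a single bond, C6-C1 drops to a single bond, and C2-C7 drops to a single bond, while C9-C6 rises to a double bond. C3 and C1 are now the bridgeheads, linked by three bridges of two atoms each: the lactone carbonyl carbon with its oxygen, C9 with C6, and C2 with C7. C3 is a quaternary carbon bearing the ester group, C2 bears the furan ring and one hydrogen, and C7 is a methylene group. C3, C1 and C2 are drawn as stereocentres.

The class is one in which two molecules become one; the level is B3LYP-D3(BJ)/def2-SVP in the gas phase, for geometries and harmonic frequencies too; each reaction energy is the difference between the separate, relaxed molecules of the two sides: what the product side has, less what the reactant side has. The correction of this step is +4.3 kcal/mol: its reaction energy is -23.2 kcal/mol in electronic energy and -18.9 kcal/mol with zero-point energy. The correction is a change in zero-point energy, the energy that every vibration keeps even at absolute zero: where two molecules join, part of their translation and rotation turns into new vibrations, which add to the product side's zero-point energy. Taking every class together, over 22,029 computed steps in which two molecules become one, none larger than 28 non-hydrogen atoms, around a median of +4.5 kcal/mol, four in five of the corrections lie from +3.4 kcal/mol to +5.6 kcal/mol; so a step of no known class is estimated by its electronic reaction energy plus 4.5 kcal/mol, with 1.1 kcal/mol as the margin. That count is mostly of cycloadditions, though, and a whole class of any kind can lie outside its margin. Among 317 counted steps of this class the median correction is +4.5 kcal/mol; +4.1 kcal/mol to +4.9 kcal/mol holds four in five; the step told here stands inside that range. To estimate the reaction energy with zero-point energy of a further step of this class, add 4.5 kcal/mol to its electronic reaction energy and allow 0.4 kcal/mol, that range's farthest reach from its median; both margins are on the correction between the two kinds of energy, neither on the level's own error. Worked on this step, the rule by the count of molecules gives -18.7 kcal/mol; computed: -18.9 kcal/mol; 0.2 kcal/mol apart, inside the count's margin of 1.1 kcal/mol. Worked with the class's median, -23.2 kcal/mol plus 4.5 kcal/mol comes to -18.7 kcal/mol, 0.2 kcal/mol from the computed -18.9 kcal/mol, inside the class's margin of 0.4 kcal/mol; of the two rules neither lands nearer.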